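`CC(C)C/[CH:9]=[CH:7]\[O:8][CH2:3][C:5]#[CH:6]`

The alkene carbon C9 carries an isobutyl group, and its partner C7 carries the ether oxygen O8. O8 is also bonded to the methylene carbon C3, which is joined to the alkyne carbon C5, and the alkyne ends in C6, which bears a hydrogen. The step as drawn is `CC(C)C/[CH:9]=[CH:7]\[O:8][CH2:3][C:5]#[CH:6]>>CC(C)C[C@H:9]([CH:6]=[C:5]=[CH2:3])[CH:7]=[O:8]`. The step drawn here, read from left to right, is a propargyl Claisen-type [3,3]-sigmatropic rearrangement to an allene. Between the two structures, C9-C6 forms and O8-C3 breaks. C7-O8 rises to a double bond, C9-C7 drops to a single bond, C3-C5 rises to a double bond, and the triple bond C5-C6 becomes a double bond. At the transition state, C9, C7, O8, C3, C5 and C6 form a ring of six atoms.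

How high does the saddle point stand above the reactant, and how far does that figure move with the kind of energy and the method? For the energies, what follows is electronic energy at ωB97M-V/def2-TZVP on geometries from B3LYP-D3(BJ)/def2-SVP in the gas phase wherever nothing else is named, with each barrier counted from the reactant at its lowest located minimum. The calculation finds a 31.6 kcal/mol barrier in electronic energy above the reactant at its lowest located minimum at ωB97M-V/def2-TZVP//B3LYP-D3(BJ)/def2-SVP in the gas phase.

Adding the zero-point term gives a 30.0 kcal/mol barrier in electronic energy with zero-point energy above the reactant at its lowest located minimum at ωB97M-V/def2-TZVP//B3LYP-D3(BJ)/def2-SVP in the gas phase. For comparison, going from electronic energy to electronic energy with zero-point energy at B3LYP-D3(BJ)/def2-SVP in the gas phase lowers the barrier, counted from the reactant at its lowest located minimum, by 1.6 kcal/mol. The next kind of energy brings a 29.6 kcal/mol barrier in enthalpy above the reactant at its lowest located minimum at ωB97M-V/def2-TZVP//B3LYP-D3(BJ)/def2-SVP in the gas phase. Alongside it, going from electronic energy to enthalpy at B3LYP-D3(BJ)/def2-SVP in the gas phase lowers the barrier, counted from the reactant at its lowest located minimum, by 2.0 kcal/mol. The free energy of activation is the difference in Gibbs energy between the saddle point and the reactant. The harmonic treatment yields a 31.9 kcal/mol barrier in free energy (harmonic, 1 atm) above the reactant at its lowest located minimum at ωB97M-V/def2-TZVP//B3LYP-D3(BJ)/def2-SVP in the gas phase. Alongside it, going from electronic energy to free energy (harmonic, 1 atm) at B3LYP-D3(BJ)/def2-SVP in the gas phase moves the barrier, counted from the reactant at its lowest located minimum, by 0.3 kcal/mol, which counts as about the same. Another treatment of the low modes brings a 30.9 kcal/mol barrier in free energy (low modes after Grimme, 1 atm) above the reactant at its lowest located minimum at ωB97M-V/def2-TZVP//B3LYP-D3(BJ)/def2-SVP in the gas phase. Alongside it, going from electronic energy to free energy (low modes after Grimme, 1 atm) at B3LYP-D3(BJ)/def2-SVP in the gas phase moves the barrier, counted from the reactant at its lowest located minimum, by 0.7 kcal/mol, which counts as about the same. The other standard state gives a 31.9 kcal/mol barrier in free energy (harmonic, 1 M) above the reactant at its lowest located minimum at ωB97M-V/def2-TZVP//B3LYP-D3(BJ)/def2-SVP in the gas phase and a 30.9 kcal/mol barrier in free energy (low modes after Grimme, 1 M) above the reactant at its lowest located minimum at ωB97M-V/def2-TZVP//B3LYP-D3(BJ)/def2-SVP in the gas phase.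

What do other methods give on the same geometries? Keeping the structures of the saddle point and of the minima on both sides as B3LYP-D3(BJ)/def2-SVP gave them, the barrier in electronic energy above the reactant at its lowest located minimum in the gas phase is 27.2 kcal/mol at B3LYP-D3(BJ)/def2-SVP, 28.0 kcal/mol at B3LYP/6-31G(d), 24.4 kcal/mol at B3LYP-D3(BJ)/6-31G(d), 31.7 kcal/mol at M06-2X/6-311+G(d,p) and 31.6 kcal/mol at ωB97M-V/def2-TZVP. Taken one at a time, in electronic energy in the gas phase, the change from B3LYP-D3(BJ)/def2-SVP to B3LYP/6-31G(d)//B3LYP-D3(BJ)/def2-SVP moves the barrier, counted from the reactant at its lowest located minimum, by 0.8 kcal/mol, which counts as about the same. Next, in electronic energy in the gas phase, the change from B3LYP-D3(BJ)/def2-SVP to B3LYP-D3(BJ)/6-31G(d)//B3LYP-D3(BJ)/def2-SVP lowers the barrier, counted from the reactant at its lowest located minimum, by 2.8 kcal/mol. Finally, in electronic energy in the gas phase, the change from B3LYP-D3(BJ)/def2-SVP to M06-2X/6-311+G(d,p)//B3LYP-D3(BJ)/def2-SVP raises the barrier, counted from the reactant at its lowest located minimum, by 4.5 kcal/mol.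

Where does the step lead? The path shows a -22.7 kcal/mol reaction energy in electronic energy between the minima at the two ends of the path at B3LYP-D3(BJ)/def2-SVP in the gas phase. It also shows a -21.1 kcal/mol reaction energy in electronic energy between the minima at the two ends of the path at ωB97M-V/def2-TZVP//B3LYP-D3(BJ)/def2-SVP in the gas phase.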